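The hydrogen member: `[CH2:3]=[CH:5][CH:7]=[CH2:9].C1CC1[CH:2]=[O:6]>>C1CC1[C@H:2]1[CH2:3][CH:5]=[CH:7][CH2:9][O:6]1`

The chloro member: `Cl/[CH:9]=[CH:7]/[CH:5]=[CH2:3].C1CC1[CH:2]=[O:6]>>Cl[C@H:9]1[CH:7]=[CH:5][CH2:3][C@H:2](C2CC2)[O:6]1`

As drawn, from left to right, either reaction is a hetero-Diels-Alder reaction of a diene with a heterodienophile.

Same in both reactions: the heterodienophile is an aldehyde, with its carbonyl carbon C2 double-bonded to O6 and carrying a cyclopropyl group and one hydrogen. The diene is a chain of four carbons, with double bonds C3-C5 and C7-C9 joined by the single bond C5-C7. C3 is a methylene end in both. Two bonds form: C3-C2 and C9-O6. C2-O6, C3-C5 and C7-C9 each drop to a single bond, and C5-C7 rises to a double bond. No atom leaves either molecule.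

The one change is on C9. In the hydrogen member, C9 is a methylene end, so the diene is butadiene. In the chloro member, chlorine replaces one of the two hydrogens on C9, so the diene is a chlorobutadiene. The chlorine sits directly on an atom that gains a bond, C9-O6.

Each product has a six-membered ring of O6, C2, C3, C5, C7 and C9, with C5-C7 as its one carbon-carbon double bond. C2 carries the cyclopropyl group. In the hydrogen member's product, C9 is a methylene group bonded to O6. In the chloro member's product, C9 bears both O6 and the chlorine.

A gap is called only where it is larger than 1.0 kcal/mol; electronic energy and the gas phase apply to every barrier here; for either member a barrier is the height above the separated molecules; no structure is optimised anew for either level: the geometries are those of B3LYP-D3(BJ)/def2-SVP. The members are compared by their exo transition states, and the endo ones are left out. The hydrogen member's barrier stands at 25.4 kcal/mol and the chloro member's at 24.9 kcal/mol at B3LYP-D3(BJ)/def2-SVP: the two lie 0.5 kcal/mol apart, too close to call. At ωB97M-V/def2-TZVP the barrier is 30.1 kcal/mol for the hydrogen member and 28.8 kcal/mol for the chloro member; the chloro member's is the lower by 1.3 kcal/mol. Between B3LYP-D3(BJ)/def2-SVP and ωB97M-V/def2-TZVP the two barriers move by +4.7 kcal/mol (the hydrogen member) and +3.9 kcal/mol (the chloro member); taken as the chloro member's barrier less the hydrogen member's, the gap is -0.5 kcal/mol at B3LYP-D3(BJ)/def2-SVP and -1.3 kcal/mol at ωB97M-V/def2-TZVP, a move of 0.8 kcal/mol. With 509 pairs of 516 reactions of this class counted, by size, the median move is 5.1 kcal/mol for a barrier and 0.5 kcal/mol for a gap, and eight gaps of ten move by 0.9 kcal/mol or less; of the 357 pairs whose gap is called at B3LYP-D3(BJ)/def2-SVP, the order at ωB97M-V/def2-TZVP is the same in 331, the reverse in 1 and too close to call in 25; this pair is among those counted. Where a further pair of the class comes in, the gap at B3LYP-D3(BJ)/def2-SVP carries over to ωB97M-V/def2-TZVP as it is, within 0.9 kcal/mol in eight cases of ten; against a gap's 0.5 kcal/mol, a barrier's own median move is 5.1 kcal/mol: twice as much or more; none of these numbers says how accurate either level is. With 0.8 kcal/mol, the move of this pair's gap lies within the allowance of 0.9 kcal/mol; and an order that cannot be called at B3LYP-D3(BJ)/def2-SVP is called at ωB97M-V/def2-TZVP: the lower barrier is the chloro member's.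

How often such an estimate holds was counted on some computed cases of the class; for further cases it may hold less often.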